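Here is the step as drawn: `c1ccc(CCCCC[C@H]2CC[C@H](c3c2c(c(OC)c([nH]3)C)=O)[OH:2])cc1.O=[C:6](C)[n+:10]1ccn(c1)C.[O:5]=[C:4](C)[O-:7]>>O=c1c(c([nH]c2c1[C@H](CC[C@H]2[O:2][C:6](C)=O)CCCCCc1ccccc1)C)OC.[C:4]([OH:7])(=[O:5])C.c1c[n:10]cn1C`. O2 is the hydroxyl oxygen of the substrate and H2 is its hydrogen. The carbon bearing O2 carries one hydrogen. That carbon belongs to a ring fused to a second ring, which holds a nitrogen and a carbonyl group. C6 is the acetyl carbon, with a methyl group and a carbonyl oxygen on it, and it is bonded to N10 of the positively charged methylimidazolium ring. O7 is the negatively charged oxygen of the acetate, and C4 is the acetate carbon, bearing O5 and O7.

The step is an acyl transfer from an acyl imidazolium ion to an alcohol, with a carboxylate taking the proton.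

O2-C6 and H2-O7 form, while C6-N10 and O2-H2 break. The drawn products are the acetate ester of the substrate, acetic acid and neutral methylimidazole.

The forecaster was shown the drawings, the bonds that change, the method and the questions, but no number. The forecaster pictured the reactants in the gas phase as a tightly bound ion pair. It reasoned that this hold should raise the barrier. It also reasoned that acetate should be an extremely strong base in the gas phase. The forecaster thought the charge should be neutralised across the step. The forecaster guessed the barrier by weighing these points. The forecaster judged that methylimidazole should be an excellent leaving group, departing as a neutral ring. The forecaster expected C6-N10 in the transition state to be stretched beyond its normal length. It reasoned that alkoxide character must build up before addition can proceed. It expected H2 to lie nearer O7 than O2 and to be shared between them.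

Now the structures themselves. The breaking bonds measure a C6-N10 distance of 1.47 Å at the reactant end and an O2-H2 distance of 1.00 Å in the path's first minimum. At the transition state, the optimised structure shows O2-C6 at 1.83 Å and H2-O7 at 1.03 Å and C6-N10 at 1.53 Å and O2-H2 at 1.55 Å in the transition state. For the departing ring, the guess of 1.72 Å for C6-N10 lay 0.19 Å too long. The guess of 1.12 Å for H2-O7 turned out 0.09 Å too long.

How far has each bond changed? Bond orders are Wiberg's, from GFN2-xTB. Around the proton, the calculation finds an H2-O7 bond order of 0.71 in the transition structure beside an O2-H2 bond order of 0.13. Around the acetyl carbon, the picture has an O2-C6 bond order of 0.48 and a C6-N10 bond order of 0.79. Inside the acetate part, the same structure shows a C4-O7 bond order of 1.23 and a C4-O5 bond order of 1.68. The new bonds come out at an O2-C6 distance of 1.34 Å in the path's last minimum and an H2-O7 distance of 0.97 Å at the path's end.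

What does the step cost? The source of both geometries and energies is OrbMol v2, a neural network potential. The potential was built to copy ωB97M-V/def2-TZVPD. Each electronic energy includes a correction from a small network trained on like steps at the potential's target DFT level. Values are gas-phase electronic energy, measured from the minimum at the start of the path; in that minimum the molecules lie together as a single complex. The calculation returns a barrier that comes to 11.7 kcal/mol. As to the height, the blind guess of 11.0 kcal/mol for the barrier was 0.7 kcal/mol too low. Next comes an energy change of -14.1 kcal/mol between the two end minima, the products staying together as one complex. The barrier counts from one arrangement and conformer of the partners, and a lower one may exist. The electronic energies include no zero-point energy, while a hydrogen moves in this step. Not drawn is a hydrogen bond at the start and at the transition state, from a hydrogen on nitrogen of the substrate that stays on its atom to O5. Not drawn is a hydrogen bond at the end, from a hydrogen on nitrogen that stays on its atom to a carbonyl oxygen (one bond from C6). At the end of this path the imidazole has left the carbon; a shallow tetrahedral adduct on the way is not ruled out at the reference level.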